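`C[c:2]1[n:3][n:8][cH:4][n:11][n:6]1.COC[C:10](C(=O)OC)=[CH2:7]>>COC[C@:10]1(C(=O)OC)[C@H:4]2[N:8]=[N:3][C@:2](C)([N:6]=[N:11]2)[CH2:7]1`

`C[c:2]1[n:3][n:8][cH:4][n:11][n:6]1.CC[C:10](C(=O)OC)=[CH2:7]>>CC[C@@:10]1(C(=O)OC)[C@H:4]2[N:8]=[N:3][C@:2](C)([N:6]=[N:11]2)[CH2:7]1`

Taken from left to right as drawn, each of the two reactions is a Diels-Alder reaction of an azine with an alkene or allene.

One change separates the two reactions: the group on C10 is methoxymethyl in the methoxymethyl member and ethyl in the ethyl member. Left-hand side, both members: two separate molecules. One is the azine, a six-membered ring of four nitrogens and two carbons, with a methyl group on one carbon and a hydrogen on the other. The other is an alkene carrying a methyl ester group. Labels for my later self: the azine ring runs C2, N3, N8, C4, N11, N6, with the methyl group on C2 and the hydrogen on C4. In the alkene, C7 is the methylene end, double-bonded to C10, and C10 bears the ester group and the group that varies.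

Right-hand side, both members: one bicyclic molecule with bridgeheads C2 and C4, joined by three two-atom bridges, N3-N8, N6-N11 and C7-C10. Two bonds form: C2-C7 and C4-C10. No bond is gone outright. C7-C10 drops to a single bond, and C2-N3, C2-N6, N11-C4 and N8-C4 drop to single bonds too. N3-N8 and N6-N11 rise to double bonds.

The changed group sits directly on C10, an atom whose bonds change: on the left on an alkene carbon, on the right on a ring carbon bonded to C4 and C7. In both members it joins C10 through a methylene carbon. Two bonds from C10, the methoxymethyl member has its oxygen and the ethyl member a methyl carbon.

One definition serves both members: right-hand side less left-hand side, taken between the separate, relaxed molecules of the two sides; the reaction energies compared are electronic ones, for the gas phase; reaction energies are ranked with their signs, the more negative being the lower, and not ranked at 1.0 kcal/mol or less apart; structures are not part of the comparison: reactants and products are those optimised at B3LYP-D3(BJ)/def2-SVP for both levels.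

The reaction energies at M06-2X/def2-TZVP are -21.0 kcal/mol (the methoxymethyl member) and -19.9 kcal/mol (the ethyl member); the two differ by 1.1 kcal/mol, with the methoxymethyl member the lower.

At ωB97M-V/def2-TZVP the reaction energy of the methoxymethyl member is -24.9 kcal/mol and that of the ethyl member -23.4 kcal/mol, so that the methoxymethyl member lies 1.5 kcal/mol lower.

Subtracting the methoxymethyl member's reaction energy from the ethyl member's gives the energy of a formal exchange: the ethyl member's reaction forwards, the methoxymethyl member's backwards.

On going from M06-2X/def2-TZVP to ωB97M-V/def2-TZVP the reaction energy of the methoxymethyl member shifts by -3.9 kcal/mol, the one of the ethyl member by -3.5 kcal/mol; the difference reads +1.1 kcal/mol at M06-2X/def2-TZVP and +1.5 kcal/mol at ωB97M-V/def2-TZVP and so changes by 0.4 kcal/mol.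

In this class, where 319 pairs of 277 reactions are counted, signs aside, the median is 2.9 kcal/mol for a reaction energy's shift and 0.3 kcal/mol for a difference's change, and 0.7 kcal/mol bounds the change in eight pairs out of ten; for the 234 pairs that can be ranked at M06-2X/def2-TZVP, the ranking at ωB97M-V/def2-TZVP is the same in 206, reversed in none and too close to call in 28; this pair is one of the pairs counted for the class.

On a further pair from this class, estimate the difference at ωB97M-V/def2-TZVP by the one at M06-2X/def2-TZVP; eight times out of ten the two lie within 0.7 kcal/mol; of the 234 ranked pairs the ranking survives in 206; for a single reaction energy the median shift is 2.9 kcal/mol: at least twice a difference's 0.3 kcal/mol; agreement between the two settings is counted; the accuracy of either level is a separate matter.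

The rule, applied to this pair, misses by 0.4 kcal/mol, within the 0.7 kcal/mol allowed; at M06-2X/def2-TZVP as at ωB97M-V/def2-TZVP, the lower reaction energy belongs to the methoxymethyl member.

How often such an estimate holds was counted on some computed cases of the class; for further cases it may hold less often.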